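`Cl[C:5]#[CH:6].C[B:7](Cl)[Cl:4]`

On the alkyne, C5 carries a chlorine and C6 a hydrogen; on the borane, B7 carries a methyl group and two chlorines, one of them labelled Cl4, in the reaction `Cl[C:5]#[CH:6].C[B:7](Cl)[Cl:4]>>C[B:7](Cl)/[CH:6]=[C:5](/Cl)[Cl:4]`. The step drawn here, read from left to right, is a haloboration of an alkyne, boron and the halogen adding to one side over four centres. The triple bond C6-C5 joins the two alkyne carbons, and B7 has three neighbours, each held by a single bond. C6-B7 forms, joining boron to the hydrogen-bearing carbon. B7-Cl4 breaks and C5-Cl4 forms, which carries that chlorine over to the chlorine-bearing carbon. C6-C5 drops to a double bond. The product is an alkene in which C5 bears two chlorines, C6 bears hydrogen and boron, and B7 bears the methyl group, one chlorine and C6, with Cl4 cis to B7 across the new double bond. On geometries from B3LYP-D3(BJ)/def2-SVP throughout: electronic energies in the gas phase, with barriers from the separated molecules. 14.4 kcal/mol at B3LYP-D3(BJ)/def2-SVP, 18.2 kcal/mol at ωB97M-V/def2-TZVP: this step's barrier moves by +3.8 kcal/mol between the two. The class's own record, 53 steps computed alike: a median move of +4.2 kcal/mol, eight of ten from +2.6 kcal/mol to +4.9 kcal/mol: this step lies inside that span. Take the barrier at B3LYP-D3(BJ)/def2-SVP of a next step computed alike and add the median of its class; the barrier at ωB97M-V/def2-TZVP should lie within 1.6 kcal/mol of that: of the steps counted, eight of ten or more bear that out. With nothing added this step's barrier at B3LYP-D3(BJ)/def2-SVP lies 3.8 kcal/mol from the one at ωB97M-V/def2-TZVP; the class's median brings it to 18.6 kcal/mol, which is 0.4 kcal/mol off: within the allowance. This step does not belong to the 53 steps counted.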